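At the reactant end of the path stand two molecules, and the whole change is written as `COC(=O)[c:1]1[n:4][n:11][cH:10][n:2][n:8]1.C[C:5]#[CH:6]>>COC(=O)[C@@:1]12[N:4]=[N:11][C@@H:10]([N:2]=[N:8]1)[CH:6]=[C:5]2C`. As drawn, from left to right, this step is a Diels-Alder reaction of an azine with an alkyne. The larger molecule, `COC(=O)[c:1]1[n:4][n:11][cH:10][n:2][n:8]1`, is a six-membered ring of four nitrogen atoms and two carbon atoms, and it bears an ester group. In the labelled ring, C1 carries the ester group and has N4 and N8 as neighbours, while C10 carries a hydrogen and has N11 and N2 as neighbours. The two carbons thus stand opposite each other across the ring, with the pairs N4-N11 and N8-N2 on its two sides. The other molecule, `[CH:6]#[C:5]C`, is the alkyne: C5 carries the methyl group, C6 carries a hydrogen, and C5-C6 is the triple bond. In the drawn product C1 is bonded to C5 and C10 is bonded to C6, so two bonds form, C1-C5 and C10-C6. There C5-C6 is drawn double, and N4-N11 and N8-N2 are drawn double as well. Three bridges of two atoms each now link C1 and C10: N4 and N11, N8 and N2, C5 and C6. What remains open is how the two new bonds grow along the path and how high the energy climbs on the way.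

The setting, unless another is named: electronic energy, B3LYP-D3(BJ)/def2-SVP, the gas phase, with a barrier measured from the complex of the two partners. Throughout, by bond order is meant the Wiberg bond order in the IAO basis. The atoms to watch are C1 and C5 on one side of the ring and C10 and C6 on the other. 25% into the stretch of the path in which the bonds change, the electronic energy at B3LYP-D3(BJ)/def2-SVP in the gas phase stands at 16.1 kcal/mol above the complex of the two partners; C1-C5 is 2.53 Å long (bond order 0.13), C10-C6 is 2.22 Å long (0.21). Where does the transition state lie? The transition state lies at 39% of the stretch of the path in which the bonds change. The climb to that saddle point comes to an 18.4 kcal/mol barrier in electronic energy above the complex of the two partners at B3LYP-D3(BJ)/def2-SVP in the gas phase. Beside it stands a 21.4 kcal/mol barrier in electronic energy above the complex of the two partners at ωB97M-V/def2-TZVP//B3LYP-D3(BJ)/def2-SVP in the gas phase. How far have the two forming bonds come at that point? At the transition state the two forming bonds stand, on average, at 30% of their change in bond order; under 40% counts as early and over 60% as late, so it is early; the per cent of the stretch measures something else, the place on the way. Which of the two has come further there? C10-C6 is further along than C1-C5 at the transition state. Do C1-C5 and C10-C6 change together, or one after the other? Along the path C1-C5 lags behind C10-C6. Along the path the bonds change in one stage.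

The same four atoms, C1, C5, C10 and C6, come next. 76% into the stretch of the path in which the bonds change, the electronic energy at B3LYP-D3(BJ)/def2-SVP in the gas phase stands at 5.3 kcal/mol below the complex of the two partners; C1-C5 is 1.98 Å long (bond order 0.67), C10-C6 is 1.60 Å long (0.90). The path goes on beyond the point at 76% of that stretch: the energy there is still 27.9 kcal/mol above the minimum at the product end of the path. The calculation gives a reaction energy of -33.2 kcal/mol in electronic energy between the minima at the two ends of the path at B3LYP-D3(BJ)/def2-SVP in the gas phase.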